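`Fc1ccccc1[C:9]#[N+:1][S-:2].C[CH:8]=[CH2:7]>>C[C@H:8]1[S:2][N:1]=[C:9](c2ccccc2F)[CH2:7]1`

`Fc1ccccc1[C:9]#[N+:1][S-:2].NC(=O)[CH:8]=[CH2:7]>>NC(=O)[C@@H:8]1[S:2][N:1]=[C:9](c2ccccc2F)[CH2:7]1`

Each of the two reactions drawn here, read from left to right, is a 1,3-dipolar cycloaddition of a nitrile sulfide to an alkene.

One change separates the two structures: the group on C8, a methyl group in the methyl member and a carbamoyl group in the carbamoyl member. That group sits directly on a reacting atom. Everything else is shared. The nitrile sulfide is the same molecule in both: an ortho-fluorophenyl ring on C9, C9 triply bonded to N1, and S2 at the end of the chain. N1 carries the positive formal charge, S2 the negative one. The alkene is propene in the methyl member and acrylamide in the carbamoyl member; in both, C7 is the methylene end of the double bond and C8 the substituted carbon.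

Two bonds form in each reaction: C9-C7 joins the nitrile carbon to the methylene end, and S2-C8 joins sulfur to the substituted carbon. No bond breaks. C7-C8 drops to a single bond. C9-N1 is drawn triple on the left and double on the right. The formal charges on N1 and S2 are absent from the products as drawn.

Each product is a five-membered ring with one sulfur, one nitrogen and three carbons. Reading round it: S2, N1, C9, C7, C8, and back to S2. C9 keeps the fluorophenyl ring, C7 is the ring methylene, and C8 bears the varied group.

Two barriers that lie 1.0 kcal/mol or less apart count as too close to call; all barriers here are electronic energies in the gas phase; the geometries come from B3LYP-D3(BJ)/def2-SVP for both levels; both members' barriers are counted from the separated molecules.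

At M06-2X/def2-TZVP, the methyl member has a barrier of 10.9 kcal/mol and the carbamoyl member one of 7.2 kcal/mol: the two lie 3.7 kcal/mol apart, and the carbamoyl member has the lower barrier.

At ωB97M-V/def2-TZVP one finds a barrier of 9.6 kcal/mol for the methyl member and of 5.8 kcal/mol for the carbamoyl member; between the two lies a gap of 3.8 kcal/mol, the carbamoyl member being the lower.

With the change of level the methyl member's barrier moves by -1.3 kcal/mol and the carbamoyl member's by -1.4 kcal/mol; with its sign, as the carbamoyl member's barrier less the methyl member's, the gap reads -3.7 kcal/mol and then -3.8 kcal/mol: a move of 0.1 kcal/mol.

Across 1,039 counted pairs of 586 reactions in this class, a barrier's move has a median size of 1.3 kcal/mol, a gap's move one of 0.3 kcal/mol, and eight of ten gaps move by no more than 0.5 kcal/mol; among the 696 pairs with a called gap at M06-2X/def2-TZVP the order is the same at ωB97M-V/def2-TZVP for 641, the other way round for none and too close to call for 55; this pair is among those counted.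

Where a further pair of the class comes in, carry the gap over from M06-2X/def2-TZVP to ωB97M-V/def2-TZVP unchanged and allow 0.5 kcal/mol, which covers eight cases of ten; a single barrier is another matter: its median move, 1.3 kcal/mol, is at least twice the gap's, 0.3 kcal/mol; these numbers leave aside how near either level comes to the truth.

This pair's own move of the gap, 0.1 kcal/mol, lies within the 0.5 kcal/mol of eight in ten; the order of the two holds, with the carbamoyl member the lower at M06-2X/def2-TZVP as at ωB97M-V/def2-TZVP.

How often such an estimate holds was counted on some computed cases of the class; for further cases it may hold less often.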